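On the nitrogen of the formamide `CC(C)(C)NC=O` sits a tert-butyl group, and the step, drawn with its labels, is `C[C:3](C)([NH:6][CH:9]=O)[CH3:7]>>C[C:3](C)=[NH:6].O=[CH:9][CH3:7]`. A carbon-carbon bond forms, a carbon-carbon bond breaks, a carbon-nitrogen bond breaks and a carbon-nitrogen single bond becomes a double bond: this pattern the step shares with the other members of its class, steps that start from one molecule, all from two public data sets, all recomputed at one level. For the class it counts which bonds change and which of them share an atom, nothing else in the molecule; no member has more than 10 non-hydrogen atoms. The nitrogen N6 carries one hydrogen and links two carbons, and the reactant bears no formal charge. One of these carbons, C3, is the quaternary centre of the tert-butyl group: besides N6 it bears the methyl carbon C7 and two further methyl groups. The other, C9, is the formyl carbon, with its own hydrogen and a double bond to oxygen. The four reacting atoms are joined in the reactant as an open chain, running from C7 through C3 and N6 to C9, and its two ends, C7 and C9, share no bond. At the saddle point these four atoms form a ring. Two bonds of the chain break, C3-C7 and N6-C9, and the one molecule becomes two. C7-C9 forms, and this gives the aldehyde `[CH3:7][CH:9]=O`, in which the formyl carbon C9 now bears a methyl group in the place of nitrogen. C3-N6 rises to a double bond, and this gives the imine `C[C:3](C)=[NH:6]`, in which N6 now bears only C3 and its hydrogen. B3LYP-D3(BJ)/def2-SVP, gas phase, for energies, geometries and harmonic frequencies alike; in this class one molecule passes through the saddle point, and both barriers count from the minimum at the reactant end of the path. The zero-point energy is the vibrational energy left at absolute zero; the saddle point's share less the starting point's is added to the electronic barrier. The electronic barrier of this step, 92.8 kcal/mol, becomes 89.8 kcal/mol with zero-point energy: the correction amounts to -3.0 kcal/mol. -3.2 kcal/mol is the median correction over 151 of the class's steps, and -4.2 kcal/mol to -2.4 kcal/mol holds four in five of them; the step told here lies inside that range. To estimate a further step of this class, take 3.2 kcal/mol off its electronic barrier and expect to be within 1.0 kcal/mol, as for at least four in five counted steps. For this step the median correction gives 89.6 kcal/mol, the computed barrier 89.8 kcal/mol: a gap of 0.2 kcal/mol, inside the margin.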